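In `[CH:6]#[N+:1][O-:7]` the carbon C6 carries one hydrogen and is triply bonded to N1, which bears the formal positive charge; the neighbouring O7 bears the negative one. In `[CH2:5]=[CH:9]SC` a methylthio group sits on C9, while C5 is an unsubstituted methylene end. The whole change is `[CH:6]#[N+:1][O-:7].CS[CH:9]=[CH2:5]>>CS[C@H:9]1[CH:6]=[N:1][O:7][CH2:5]1`. Two bonds form: C6-C9 is a new bond to the sulfur-bearing carbon, and O7-C5 closes between the oxide oxygen and the methylene end. As drawn, C6-N1 drops to a double bond and C9-C5 drops to a single bond. The product `CS[C@H:9]1[CH:6]=[N:1][O:7][CH2:5]1` is a ring of five atoms in which C9 is a stereocentre that keeps its methylthio group, next to C6. At the saddle point the reacting atoms form a ring of five atoms.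

The saddle point and the minima on both sides were optimised at B3LYP-D3(BJ)/def2-SVP in the gas phase; each other level enters as a single point on those geometries. Three questions are open. How high is the barrier at the geometry's own level? What do the other two levels give for it? How does each stand against the geometry's own level?

An energy needs its convention: barriers are counted from the separated molecules; unless something else is named they are given in electronic energy, in the gas phase, at B3LYP-D3(BJ)/def2-SVP. For the approach of the two molecules to the saddle point the calculation finds a barrier of 13.4 kcal/mol in electronic energy above the separated molecules at B3LYP-D3(BJ)/def2-SVP in the gas phase. The single points with the second level yield a barrier of 13.4 kcal/mol in electronic energy above the separated molecules at PBE0-D3(BJ)/def2-SVP//B3LYP-D3(BJ)/def2-SVP in the gas phase. With the third level the result is a barrier of 17.9 kcal/mol in electronic energy above the separated molecules at ωB97M-V/def2-TZVP//B3LYP-D3(BJ)/def2-SVP in the gas phase.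

The energy of ring closure is a separate quantity. The geometry's own level gives a -41.3 kcal/mol reaction energy in electronic energy between the separate, relaxed molecules of the two sides at B3LYP-D3(BJ)/def2-SVP in the gas phase. Next comes a -47.7 kcal/mol reaction energy in electronic energy between the separate, relaxed molecules of the two sides at PBE0-D3(BJ)/def2-SVP//B3LYP-D3(BJ)/def2-SVP in the gas phase. The third value is a -47.0 kcal/mol reaction energy in electronic energy between the separate, relaxed molecules of the two sides at ωB97M-V/def2-TZVP//B3LYP-D3(BJ)/def2-SVP in the gas phase.

The shifts of the barrier come in the same order of levels. Set against B3LYP-D3(BJ)/def2-SVP, PBE0-D3(BJ)/def2-SVP//B3LYP-D3(BJ)/def2-SVP moves the barrier, counted from the separated molecules, by 0.0 kcal/mol, which counts as about the same, both in electronic energy in the gas phase. Set against B3LYP-D3(BJ)/def2-SVP, ωB97M-V/def2-TZVP//B3LYP-D3(BJ)/def2-SVP raises the barrier, counted from the separated molecules, by 4.5 kcal/mol, both in electronic energy in the gas phase.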